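A: Start from the drawing, `OC[C@H](O)[CH2:3]O[CH3:8]`. C3 is a methylene carbon bonded to the ether oxygen on one side and to the stereocentre that carries a hydroxyl group on the other. Beyond that stereocentre sits a hydroxymethyl group. C8 is the methyl carbon on the other side of the same ether oxygen.

B: So the two reacting carbons are not bonded to each other; the ether oxygen stands between them. Which hydrogens leave?

A: H3 from C3 and H8 from C8. C3-H3 breaks, C8-H8 breaks, and H8-H3 forms, in the same step. The hydrogen molecule `[H][H]` departs.

B: And what remains?

A: `OC[C@H](O)[CH:3]=[O+][CH2-:8]`. As drawn, C3 is doubly bonded to an oxygen with a positive formal charge, and C8 is a methylene end with a negative formal charge. The diol part of the chain is drawn unchanged.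

B: Two bonds to hydrogen are given up and one new bond is made. How high is the barrier, and how does the number depend on the level at which it is evaluated?

A: The convention comes before any number: energies are given in electronic energy at B3LYP-D3(BJ)/def2-SVP in the gas phase, unless something else is named, and a barrier is counted from the minimum at the reactant end of the path. The saddle point and the minima on both sides were optimised there; every other level is a single point on those structures.

B: Then take the other levels in turn, beginning with the same name stripped of its dispersion term. What does that do?

A: In the calculation, set against B3LYP-D3(BJ)/def2-SVP, B3LYP/def2-SVP//B3LYP-D3(BJ)/def2-SVP moves the barrier, counted from the minimum at the reactant end of the path, by 0.8 kcal/mol, which counts as about the same, both in electronic energy in the gas phase.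

B: Next the two levels with the other basis set. What about the first of them?

A: Here, set against B3LYP-D3(BJ)/def2-SVP, M06-2X/def2-TZVP//B3LYP-D3(BJ)/def2-SVP raises the barrier, counted from the minimum at the reactant end of the path, by 8.0 kcal/mol, both in electronic energy in the gas phase.

B: And the last one?

A: For that one, set against B3LYP-D3(BJ)/def2-SVP, ωB97M-V/def2-TZVP//B3LYP-D3(BJ)/def2-SVP raises the barrier, counted from the minimum at the reactant end of the path, by 8.2 kcal/mol, both in electronic energy in the gas phase.

B: Those are the shifts. What are the barriers themselves, in the same order?

A: Computed throughout, keeping the structures of the saddle point and of the minima on both sides as B3LYP-D3(BJ)/def2-SVP gave them, the barrier in electronic energy above the minimum at the reactant end of the path in the gas phase is 79.6 kcal/mol at B3LYP-D3(BJ)/def2-SVP, 80.4 kcal/mol at B3LYP/def2-SVP, 87.6 kcal/mol at M06-2X/def2-TZVP and 87.8 kcal/mol at ωB97M-V/def2-TZVP.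

B: The product is drawn with separated formal charges. Where does the product end of the path lie against the reactant end at the geometry's own level?

A: The two minima are separated by a reaction energy of 78.7 kcal/mol in electronic energy between the minima at the two ends of the path at B3LYP-D3(BJ)/def2-SVP in the gas phase.

B: With the dispersion term left out?

A: The single points yield a reaction energy of 78.9 kcal/mol in electronic energy between the minima at the two ends of the path at B3LYP/def2-SVP//B3LYP-D3(BJ)/def2-SVP in the gas phase.

B: And at the remaining two levels?

A: The first of them comes out with a reaction energy of 85.8 kcal/mol in electronic energy between the minima at the two ends of the path at M06-2X/def2-TZVP//B3LYP-D3(BJ)/def2-SVP in the gas phase.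

B: The other?

A: There the calculation finds a reaction energy of 87.1 kcal/mol in electronic energy between the minima at the two ends of the path at ωB97M-V/def2-TZVP//B3LYP-D3(BJ)/def2-SVP in the gas phase.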